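`c1ccc([C:8]#[N+:1][S-:6])cc1.COC[C:9]#[CH:7]>>COC[c:9]1[c:8](-c2ccccc2)[n:1][s:6][cH:7]1`

`c1ccc([C:8]#[N+:1][S-:6])cc1.CCO[C:9]#[CH:7]>>CCO[c:9]1[c:8](-c2ccccc2)[n:1][s:6][cH:7]1`

The pair shown is made of two reactions of a single class: each time, from left to right as drawn, a 1,3-dipolar cycloaddition of a nitrile sulfide to an alkyne.

The single change between the two structures is the group on C9: the methoxymethyl member carries a methoxymethyl group there, the ethoxy member an ethoxy group. Two molecules stand on the left-hand side of each member. One is the nitrile sulfide, a chain of C8, N1 and S6 with a phenyl ring on C8, a triple bond between C8 and N1, a formal positive charge on N1 and a formal negative charge on S6. The other is a terminal alkyne, with C9 and C7 as its triple-bonded carbons. One molecule stands on the right-hand side, a five-membered ring of N1, S6, C7, C9 and C8 that bears no formal charges. Two bonds are new on that side: C8-C9 and S6-C7. Both triple bonds are gone, and their atom pairs, C8 with N1 and C9 with C7, stay bonded within the ring. On both sides the varied group stands directly on C9, an atom whose bonds change. In the methoxymethyl member a methylene carbon binds to C9, and the oxygen lies one atom away from it; in the ethoxy member the oxygen itself binds to C9, and the ethyl part lies beyond it.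

Lower means further towards the negative; at 1.0 kcal/mol or less apart, two reaction energies are too close to call; neither the kind of energy nor the medium changes: each number is an electronic reaction energy in the gas phase; either member's reaction energy is a difference between the separate, relaxed molecules of the two sides: right-hand side less left-hand side; reactants and products keep the structures optimised at B3LYP-D3(BJ)/def2-SVP, at whichever level their energy is computed.

The methoxymethyl member's reaction energy at B3LYP-D3(BJ)/def2-SVP amounts to -81.6 kcal/mol, the ethoxy member's to -84.3 kcal/mol: a difference of 2.7 kcal/mol, and the ethoxy member lies lower.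

Taken at B3LYP-D3(BJ)/def2-TZVP, the reaction energy is -77.6 kcal/mol in the methoxymethyl member's case and -80.9 kcal/mol in the ethoxy member's; the ethoxy member's reaction energy is the lower of the two, by 3.3 kcal/mol.

Subtracting the methoxymethyl member's reaction energy from the ethoxy member's gives the energy of a formal exchange: the ethoxy member's reaction forwards, the methoxymethyl member's backwards.

The methoxymethyl member's reaction energy shifts by +4.0 kcal/mol between B3LYP-D3(BJ)/def2-SVP and B3LYP-D3(BJ)/def2-TZVP; the ethoxy member's shifts by +3.4 kcal/mol: the difference goes from -2.7 kcal/mol to -3.3 kcal/mol, a change of 0.6 kcal/mol.

For this class the count runs over 434 pairs, which draw on 325 reactions: the median sizes are 2.8 kcal/mol for the shift of a reaction energy and 0.3 kcal/mol for the change of a difference; in eight pairs out of ten the change stays at 0.8 kcal/mol or less; of 229 pairs with a lower member at B3LYP-D3(BJ)/def2-SVP, that member is still the lower at B3LYP-D3(BJ)/def2-TZVP in 213, the other one in none, and the call is too close in 16; the pairs counted for the class include this pair.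

Looking ahead to the next pair of this class, no correction is applied: the difference at B3LYP-D3(BJ)/def2-SVP is taken over at B3LYP-D3(BJ)/def2-TZVP, and eight times out of ten that misses by 0.8 kcal/mol or less; the lower member stays the lower in 213 of 229 pairs that can be ranked; single reaction energies are shifted at least twice as much, 2.8 kcal/mol against 0.3 kcal/mol in the median; the counts compare one setting with the other and give no verdict on either level.

Held against that rule, this pair's difference changes by 0.6 kcal/mol, within the rule's 0.8 kcal/mol; at B3LYP-D3(BJ)/def2-SVP as at B3LYP-D3(BJ)/def2-TZVP, the lower reaction energy belongs to the ethoxy member.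

How often such an estimate holds was counted on some computed cases of the class; for further cases it may hold less often.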